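`C/[N:5]=[N+:3](\C)[N-:2]C(=O)C(F)(F)F.C[C:8](CC#N)=[CH2:6]>>C[N:5]1[N:3](C)[N:2](C(=O)C(F)(F)F)[CH2:6][C@:8]1(C)CC#N`

`C/[N:5]=[N+:3](\C)[N-:2]C(=O)C(F)(F)F.CO[C:8](C)=[CH2:6]>>CO[C@@:8]1(C)[N:5](C)[N:3](C)[N:2](C(=O)C(F)(F)F)[CH2:6]1`

Read from left to right, both reactions drawn here are of one class: each is a 1,3-dipolar cycloaddition of an azimine to an alkene.

One group separates the two reactions: on C8 of the alkene, the cyanomethyl member carries a cyanomethyl group, a methylene unit bonded to C8 that ends in a cyano group, and the methoxy member carries a methoxy group, bonded to C8 through its oxygen. Everything else is common to both. The azimine is a chain of three nitrogens. N5 bears a methyl group and is double-bonded to N3; N3 bears a second methyl group and the formal positive charge; N2 bears the formal negative charge and a trifluoroacetyl group. The alkene has a terminal methylene carbon, C6, double-bonded to C8, and C8 also bears a methyl group. In both members two bonds form, N5-C8 and N2-C6, and no bond breaks outright. N5-N3 drops to a single bond, and C8-C6 drops to a single bond. The changed group sits directly on a reacting atom, C8, the carbon that takes the new bond to N5. Each product is a saturated five-membered ring of N5, N3, N2, C6 and C8, with no formal charges. Its nitrogens retain their methyl and trifluoroacetyl groups, C6 is a ring methylene, and C8 is a stereocentre bearing N5, C6, the methyl group and the changed group.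

A barrier means, for both members, the height above the separated molecules; which barrier is the lower is said only for gaps over 1.0 kcal/mol; no structure is optimised anew for either level: the geometries are those of B3LYP-D3(BJ)/def2-SVP; electronic energy and the gas phase apply to every barrier here. At B3LYP/def2-SVP the calculation gives 15.3 kcal/mol for the cyanomethyl member and 19.5 kcal/mol for the methoxy member, a gap of 4.2 kcal/mol with the cyanomethyl member as the lower. At B3LYP-D3(BJ)/def2-SVP the barrier is 2.4 kcal/mol for the cyanomethyl member and 8.1 kcal/mol for the methoxy member: the two lie 5.7 kcal/mol apart, and the cyanomethyl member has the lower barrier. Set against B3LYP/def2-SVP, B3LYP-D3(BJ)/def2-SVP moves the cyanomethyl member's barrier by -12.9 kcal/mol and the methoxy member's by -11.4 kcal/mol; with its sign, as the methoxy member's barrier less the cyanomethyl member's, the gap reads +4.2 kcal/mol and then +5.7 kcal/mol: a move of 1.5 kcal/mol. Over 133 counted pairs, made of 124 reactions of this class, 10.1 kcal/mol is the median size of a barrier's move and 0.5 kcal/mol that of a gap's; eight of ten gaps move by 0.9 kcal/mol or less; of the 68 pairs whose gap is called at B3LYP/def2-SVP, the order at B3LYP-D3(BJ)/def2-SVP is the same in 58, the reverse in none and too close to call in 10; the class's count takes in this pair too. If a further pair of this class is in question, the gap at B3LYP-D3(BJ)/def2-SVP is usually found within 0.9 kcal/mol of the gap at B3LYP/def2-SVP; against a gap's 0.5 kcal/mol, a barrier's own median move is 10.1 kcal/mol: twice as much or more; these numbers are on the change of level alone, not on how true either level is. Worked on this pair: a move of 1.5 kcal/mol, beyond the allowance of 0.9 kcal/mol; the order of the two holds, with the cyanomethyl member the lower at B3LYP/def2-SVP as at B3LYP-D3(BJ)/def2-SVP.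

How often such an estimate holds was counted on some computed cases of the class; for further cases it may hold less often.

With the geometries unchanged, a better level, ωB97M-V/def2-TZVP, gives barriers of 11.0 kcal/mol for the cyanomethyl member and 16.9 kcal/mol for the methoxy member.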